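What number is "the barrier" of the step below, given that one saddle point can be quoted in several ways?

The step as drawn is `[nH]1cc([C@@H]2C[C@H](CC2)[N:6](CC)C)c2c1ccc(c2)C#N.C[CH2:7][Br:9]>>c12ccc(cc1c([C@@H]1C[C@@H]([N+:6](C)(CC)[CH2:7]C)CC1)c[nH]2)C#N.[Br-:9]`. On the left, N6 carries an ethyl group, a methyl group and a ring carbon. That ring has five members and bears an indole with a cyano group on its benzene ring. C7 is a methylene carbon that carries a methyl group and Br9. On the right, N6 carries four carbon substituents and a positive formal charge, and Br9 stands alone as bromide. N6-C7 forms and C7-Br9 breaks.

As drawn, the step is an SN2 attack on an alkyl halide by a tertiary amine.

Three questions are open. How high is the saddle point? What does the kind of energy do to that figure? From which zero is it counted?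

Throughout, energies are gas-phase electronic energy, counted from the separate molecules, where nothing else is named. The origin of both geometries and energies is OrbMol v2, which is a neural network potential. This step has a barrier that comes to 22.8 kcal/mol above the separate molecules, in electronic energy. The path was followed from one starting conformer.

Now the kind of energy. The next kind on offer is free energy with low modes treated after Grimme. In that treatment each vibration's entropy lies between that of a harmonic oscillator and that of a free rotor, the softer the vibration the closer to the rotor, while zero-point energy and enthalpy stay harmonic. In free energy (298 K and 1 atm, Grimme's treatment of low modes), the barrier counted from the separate molecules lies 15.4 kcal/mol above its value in electronic energy. The step then shows a barrier that comes to 38.2 kcal/mol above the separated molecules, in free energy.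

Now the zero. Two molecules offer two choices: the molecules taken apart, or the pair that they form with each other. How far apart do these two zeros lie? The electronic barrier is 4.6 kcal/mol higher from the complex of the two partners than from the separated molecules. The same saddle point then carries a barrier that comes to 27.4 kcal/mol above the two partners' complex, in electronic energy. Beside it stands a barrier that comes to 30.4 kcal/mol above the complex of both partners, in free energy. The potential was fitted to ωB97M-V with def2-TZVPD.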